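Which groups sit on the reacting atoms? The reaction as drawn is `CC[C:9]#[N+:2][O-:1].O=C1C=C(F)C(=O)[CH:3]=[CH:6]1>>CC[C:9]1=[N:2][O:1][C@H:3]2C(=O)C(F)=CC(=O)[C@@H:6]12`. On the left, an ethyl group sits on C9, the carbon end of the linear chain C9, N2, O1. N2 bears a formal positive charge and O1 a formal negative one. In the other partner, `O=C1[CH:6]=[CH:3]C(=O)C(F)=C1`, the six-membered carbon ring holds two carbonyl groups and two ring double bonds. C3 and C6 are the carbons of the double bond that carries no fluorine. Each of them bears one hydrogen and is joined to a carbonyl carbon.

How do C3 and C6 differ as drawn? The fluorine sits on the other ring double bond. The carbonyl group next to C3 has the fluorine-bearing carbon as its other ring neighbour. The carbonyl group next to C6 has a hydrogen-bearing ring carbon in that place. In the product, O1 stands on C3 and C9 stands on C6.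

Which bonds have to change? The product `CC[C:9]1=[N:2][O:1][C@H:3]2C(=O)C(F)=CC(=O)[C@@H:6]12` shows C9-C6 and O1-C3 as new bonds. C9-N2 drops to a double bond. C6-C3 drops to a single bond. The drawn product carries no formal charges. Its ethyl group stays on C9, and both carbonyl groups and the fluorine-bearing double bond remain in the six-membered ring. C3 and C6 each keep their hydrogen and are drawn as stereocentres.

What do the reacting atoms look like at the saddle point? At the transition state, C9, N2, O1, C3 and C6 form a ring of five atoms.

How high is the climb to that saddle point?

No structure was relaxed in a solvent: each number there rests on single points at the gas-phase geometries and is set against the gas phase; energies are electronic, at B3LYP-D3(BJ)/def2-SVP, the barrier counted from the complex of the two partners; 0.5 kcal/mol or less counts as about the same. The calculation gives a barrier of 13.4 kcal/mol in the gas phase.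

The conductor-like model raises the barrier by 0.2 kcal/mol in acetonitrile and raises it by 0.1 kcal/mol in toluene: both count as about the same as in the gas phase. SMD raises the barrier by 0.4 kcal/mol in acetonitrile and raises it by 0.6 kcal/mol in toluene: the first counts as about the same as in the gas phase. Which of the two continuum models is used, the conductor-like one or SMD, moves the barrier by no more than 0.5 kcal/mol for either solvent.

The charges are IAO charges. The labelled atoms are, as drawn, C9, N2 and O1 of the ethyl-bearing partner and C3 and C6 of the fluorinated ring; at them C9-C6 and O1-C3 form, C9-N2 drops to a double bond, C6-C3 drops to a single bond, and N2-O1 is drawn as a single bond on both sides. The labelled atoms bear 0.11 e less charge, whatever its sign, at the transition state than at the reactant end of the path. Of every 100 steps computed alike whose labelled atoms bear over 0.10 e less charge, signs aside, at the transition state, acetonitrile in the conductor-like model lowers the barrier in 31, leaves it about the same in 35 and raises it in 34: this step is one of the 35 with about the same barrier; in SMD acetonitrile leaves this step's barrier about the same.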